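`c1ccc([N+:4](=[CH2:5])[O-:6])cc1.Cl[C:1]#[CH:7]>>Cl[C:1]1=[CH:7][O:6][N:4](c2ccccc2)[CH2:5]1`

`c1ccc([N+:4](=[CH2:5])[O-:6])cc1.OC[C:1]#[CH:7]>>OC[C:1]1=[CH:7][O:6][N:4](c2ccccc2)[CH2:5]1`

The pair shown is made of two reactions of a single class: each time, from left to right as drawn, a 1,3-dipolar cycloaddition of a nitrone to an alkyne.

The single change between the two structures is the group on C1: a chlorine atom in the chloro member, a hydroxymethyl group in the hydroxymethyl member. The left-hand side of each reaction holds two molecules. One is the nitrone, with a phenyl group on N4, a formal positive charge on N4, a formal negative charge on O6 and a double bond from N4 to the methylene carbon C5. The other is a terminal alkyne, with its triple bond between C1 and C7. The right-hand side holds one molecule, a five-membered ring of C1, C7, O6, N4 and C5. C5-C1 and O6-C7 are the two new bonds of the right-hand side. No pair of atoms bonded on the left-hand side is parted on the right-hand side. C5-N4 drops to a single bond, the triple bond C1-C7 is a double bond on the right-hand side, and the formal charges on N4 and O6 are gone. The changed group stands on C1 on both sides, on an atom whose bonds change. In the chloro member the chlorine atom is bonded directly to C1. In the hydroxymethyl member the group's carbon is bonded to C1, and its oxygen lies one bond further off.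

What is compared throughout is the electronic reaction energy at B3LYP-D3(BJ)/def2-SVP; a reaction energy is, for both members, the difference between the separate, relaxed molecules of the two sides, left-hand side subtracted from right-hand side; lower means further towards the negative; at 1.0 kcal/mol or less apart, two reaction energies are too close to call; reactants and products keep their gas-phase structures, and the solvent model is applied to these in a single-point calculation.

In the gas phase the reaction energy of the chloro member is -58.3 kcal/mol and that of the hydroxymethyl member -56.5 kcal/mol: a difference of 1.8 kcal/mol, and the chloro member lies lower.

Taken in a conductor-like polarizable continuum model of toluene, the reaction energy is -56.1 kcal/mol in the chloro member's case and -53.9 kcal/mol in the hydroxymethyl member's; the two differ by 2.2 kcal/mol, with the chloro member the lower.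

The hydroxymethyl member's reaction energy less the chloro member's equals the energy of an exchange on paper, in which the hydroxymethyl member's reaction runs forwards and the chloro member's backwards.

On going from the gas phase to the conductor-like model of toluene the reaction energy of the chloro member shifts by +2.2 kcal/mol, the one of the hydroxymethyl member by +2.6 kcal/mol: the difference goes from +1.8 kcal/mol to +2.2 kcal/mol, a change of 0.4 kcal/mol.

For 482 counted pairs from 461 reactions of the class, the median shift of a reaction energy is 2.9 kcal/mol in size, the median change of a difference 0.2 kcal/mol; eight in ten differences change by 0.5 kcal/mol or less; 315 pairs can be ranked in the gas phase, and in the conductor-like model of toluene the ranking is unchanged in 299, reversed in none and lost, as too close, in 16; this pair is one of the pairs counted for the class.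

Given a further pair from this class, take the difference as it stands in the gas phase and use that value in the conductor-like model of toluene: eight pairs out of ten stay within 0.5 kcal/mol; the ranking is kept in 299 of 315 ranked pairs; single reaction energies are shifted at least twice as much, 2.9 kcal/mol against 0.2 kcal/mol in the median; the 0.5 kcal/mol reflects how the differences scatter, not how accurate the continuum model is.

Held against that rule, this pair's difference changes by 0.4 kcal/mol, within the rule's 0.5 kcal/mol; and the chloro member keeps the lower reaction energy from the gas phase to the conductor-like model of toluene.

How often such an estimate holds was counted on some computed cases of the class; for further cases it may hold less often.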